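What is the barrier of the step `C[C:8]1(C)[CH:2]=[CH:5][C:3](c2cccc(C#N)c2)=[CH:9][S:1]1>>C[C:8](C)=[CH:2]/[CH:5]=[C:3](/c1cccc(C#N)c1)[CH:9]=[S:1]`, where does it stand among the steps of its class, and what allowance goes with a next step of that class? As drawn, from left to right, this step is a six-electron ring opening of a 2H-thiopyran, in which the bond from sulfur to the saturated ring carbon breaks, to an open-chain thiocarbonyl compound with a cis middle double bond. S1-C8 has to be broken. Between atoms that stand apart nothing has to be made: every other change in the drawing lies in a bond that is already there. The reactant is a six-membered ring of five carbons and one sulfur, read in the order S1, C8, C2, C5, C3, C9. S1 has two single bonds, one to C8 and one to C9. C8 carries two methyl groups. C2 and C5 each carry one hydrogen and are joined by a ring double bond. C3 is joined by the other ring double bond to C9, which carries one hydrogen, and C3 also carries a phenyl ring with a cyano group at its meta position. Breaking S1-C8 opens the ring to a chain of five bonds running from C8 to S1. Along that chain C8-C2 rises to a double bond, C2-C5 drops to a single bond, C5-C3 rises to a double bond, C3-C9 drops to a single bond and S1-C9 rises to a double bond. In the product S1 is a chain end bonded to C9 alone, and C8, with its two methyl groups, is the other chain end. Electronic energies in the gas phase, barriers from the reactant at its lowest located minimum; both levels on geometries from B3LYP-D3(BJ)/def2-SVP. +0.1 kcal/mol: by so much this step's barrier moves from B3LYP/def2-SVP, 23.7 kcal/mol, to B3LYP-D3(BJ)/def2-SVP, 23.8 kcal/mol. In its class 290 steps are computed alike, median move +0.1 kcal/mol; eight of ten of those steps lie between -0.1 kcal/mol and +0.5 kcal/mol: this step lies inside that span. In the median the class hardly moves, by +0.1 kcal/mol: what matters is the allowance; on a next step computed alike the B3LYP/def2-SVP barrier and the class's median together estimate the barrier that B3LYP-D3(BJ)/def2-SVP would give, allowance 0.4 kcal/mol: eight of ten or more of the counted steps lay inside. The bare distance between this step's two barriers is 0.1 kcal/mol; the median puts the sum at 23.8 kcal/mol, a distance of 0.0 kcal/mol: within the allowance. This step belongs to the 290 steps counted. On the same geometries the more reliable ωB97M-V/def2-TZVP gives this step a barrier of 31.9 kcal/mol.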